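The reaction as drawn for the trifluoromethoxy member is `C[Si](C)(C)[N:4]=[N+:8]=[N-:6].FC(F)(F)OC[C:5]#[CH:3]>>C[Si](C)(C)[n:4]1[n:8][n:6][cH:3][c:5]1COC(F)(F)F`, and for the methoxymethyl member it is `C[Si](C)(C)[N:4]=[N+:8]=[N-:6].COCC[C:5]#[CH:3]>>COCC[c:5]1[n:4]([Si](C)(C)C)[n:8][n:6][cH:3]1`. Both start from the same azide, `C[Si](C)(C)[N:4]=[N+:8]=[N-:6]`, whose N4 carries the trimethylsilyl group, with N8 in the middle and N6 at the free end. Each alkyne is terminal: C3 bears hydrogen and C5 bears the chain. Two bonds form, N4-C5 and N6-C3, and azide and alkyne close a ring of five atoms.

Where does the one change sit? It lies in the chain on C5. In the trifluoromethoxy member, C5 carries a methylene bonded to the oxygen of the trifluoromethoxy group. In the methoxymethyl member, C5 carries two methylenes in a row, ending in a methoxy group. In both, the atom joined to C5 is a methylene, and the change lies beyond it.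

What should this do to the barrier? The forecaster reasoned that the azide would act as the electron-rich partner. It expected an electron-poorer alkyne to be the better partner. The forecaster thought that the trifluoromethoxy group would pull strongly by induction from its place one methylene away from C5. It judged that the methoxy group would be a weaker withdrawer, and it expected the added methylene to mute that group's influence. It assumed that the methylene would insulate the alkyne from the trifluoromethoxy group. The forecaster concluded that the trifluoromethoxy member would have the lower barrier, and it guessed a definite size for the gap.

Unless something else is named, an energy here is an electronic energy at ωB97M-V/def2-TZVP on geometries from B3LYP-D3(BJ)/def2-SVP in the gas phase and a barrier is counted from the separated molecules. On the direction of the effect: the blind forecast that the trifluoromethoxy member would have the lower barrier holds: the barrier in electronic energy above the separated molecules at ωB97M-V/def2-TZVP//B3LYP-D3(BJ)/def2-SVP in the gas phase for the trifluoromethoxy member, 18.6 kcal/mol, is lower than that for the methoxymethyl member, 23.2 kcal/mol. The size of the gap is the second matter: the blind forecast of 1.5 kcal/mol for the gap by which the trifluoromethoxy member would lie below the other, both barriers taken in electronic energy above the separated molecules at ωB97M-V/def2-TZVP//B3LYP-D3(BJ)/def2-SVP in the gas phase, came out 3.1 kcal/mol too small. In the calculation, the barrier in electronic energy above the separated molecules at ωB97M-V/def2-TZVP//B3LYP-D3(BJ)/def2-SVP in the gas phase of the trifluoromethoxy member lies 4.6 kcal/mol below that of the methoxymethyl member.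

What do the two transition states look like? In each member the reacting atoms form a ring of five atoms. By bond order is meant the Wiberg bond order in the IAO basis, by charge the IAO charge, at B3LYP-D3(BJ)/def2-SVP. The chain stands on C5. The next bond to ask about is N4-C5, and then N6-C3 at the end of the alkyne. At the transition state of the trifluoromethoxy member, N6-C3 and N4-C5 are about equally far along. N6-C3 and N4-C5 are about equally far along at the transition state of the methoxymethyl member. The two members are about the same in the share of its change in bond order that N4-C5 has made, the share of its change in bond order that N6-C3 has made, the charge on N4 and the charge on N6, all at the transition state. As for the place on the path, the transition state is early in both members.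

What do the alkyne carbons carry? At C5, the atom that bears the chain, the charge on C5 at the transition state of the methoxymethyl member, -0.01 e, is more positive than that at the transition state of the trifluoromethoxy member, -0.05 e. At C3, the atom that bears hydrogen, the charge on C3 at the transition state of the methoxymethyl member, -0.23 e, is more negative than that at the transition state of the trifluoromethoxy member, -0.20 e.

Where does the step end? Each member arrives at its silylated ring, `C[Si](C)(C)n1nncc1COC(F)(F)F` and `COCCc1cnnn1[Si](C)(C)C`. The reaction energy in electronic energy between the separate, relaxed molecules of the two sides at ωB97M-V/def2-TZVP//B3LYP-D3(BJ)/def2-SVP in the gas phase for the methoxymethyl member, -67.9 kcal/mol, is higher than that for the trifluoromethoxy member, -70.3 kcal/mol.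

One pair of barriers remains: the barrier in electronic energy above the separated molecules at B3LYP-D3(BJ)/def2-SVP in the gas phase for the methoxymethyl member, 16.4 kcal/mol, is higher than that for the trifluoromethoxy member, 11.6 kcal/mol.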